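What the forecaster could see was a drawing and a list of the bonds that change; what it could not see was any energy, length or charge from the calculation. The step runs `C[C:9](=[O:2])[C@H:6](c1ccncc1)[SiH3:1]>>C/[C:9]([O:2][SiH3:1])=[CH:6]/c1ccncc1`. The step drawn here, read from left to right, is a 1,3-shift of a silyl group from carbon to oxygen.

Read the way a synthetic chemist reads a drawing, the left side is a ketone. C9 carries a methyl group and the carbonyl oxygen O2, and next to it stands C6, which bears the silyl group through Si1, one hydrogen, and a pyridine ring joined at the carbon opposite its nitrogen. On the right, the silicon is on O2, and C6 and C9 are joined by a double bond. Si1-O2 forms and Si1-C6 breaks in the same step. C6-C9 gains double-bond character and C9-O2 drops to a single bond.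

The forecaster pictured the transition state as a ring through Si1, C6, C9 and O2, with silicon close to pentacoordinate. It reasoned that silicon would accept such an arrangement readily, and that the small unsubstituted silyl group would give no trouble. The forecaster expected C6 to carry some negative charge and silicon some positive charge at that point. It reasoned that the pyridine ring would spread the charge on C6 out to the ring nitrogen, which should bring the barrier below that of a simple alkyl case. The forecaster guessed a figure for the barrier from these points. The forecaster reasoned that the new silicon-oxygen bond would be much stronger than the silicon-carbon bond it would replace. It argued that the ring would force both partial bonds to stay long, and it concluded that the transition state would be central. The forecaster guessed a length for each of these two partial bonds as well.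

Now the calculation, one item at a time, and the silicon leaving carbon is the natural place to begin. The calculation starts from Si1-C6 measuring 1.92 Å at the reactant end of the path. Next comes Si1-C6 measuring 2.30 Å at the transition state, and the forecast of 2.35 Å for Si1-C6 is 0.05 Å longer than the calculated value and counts as a hit.

The oxygen side is the other half of the job. The path finishes there with Si1-O2 measuring 1.69 Å at the product end of the path. Set against that comes Si1-O2 measuring 1.95 Å at the transition state, and the forecast of 2.05 Å for Si1-O2 is 0.10 Å longer than the calculated value and counts as a hit.

Lengths tell a chemist where the atoms are, and the bonding is the next thing to ask about. For that, the charges are IAO charges and the bond orders are of Wiberg's kind, in the IAO basis, at B3LYP-D3(BJ)/def2-SVP. The two bonds to silicon come in as Si1-O2 with a bond order of 0.42 at the transition state and Si1-C6 with a bond order of 0.37. Along the carbon and oxygen backbone the calculation has C6-C9 with a bond order of 1.25 and C9-O2 with a bond order of 1.44. How far has each bond to silicon come? Si1-O2 stands at 53% of its change in bond order, and Si1-C6 stands at 58% of its change in bond order. On average the two forming and breaking bonds stand at 55% of their change in bond order, with a synchronicity of 0.96 at the transition state. At the transition state, Si1-C6 and Si1-O2 are about equally far along. The path runs in one stage. On the place of the saddle point along the path, the blind forecast that the transition state would be central holds: the transition state is central.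

That leaves the energy, the number a chemist wants in order to judge the step. Energies are given in electronic energy at ωB97M-V/def2-TZVP//B3LYP-D3(BJ)/def2-SVP in the gas phase, unless something else is named, and a barrier is counted from the minimum at the reactant end of the path. The step as a whole comes out with a reaction energy of -9.9 kcal/mol in electronic energy between the minima at the two ends of the path at ωB97M-V/def2-TZVP//B3LYP-D3(BJ)/def2-SVP in the gas phase. The climb comes out as a barrier of 27.7 kcal/mol in electronic energy above the minimum at the reactant end of the path at ωB97M-V/def2-TZVP//B3LYP-D3(BJ)/def2-SVP in the gas phase. The blind forecast of 27.0 kcal/mol for the barrier in electronic energy above the minimum at the reactant end of the path at ωB97M-V/def2-TZVP//B3LYP-D3(BJ)/def2-SVP in the gas phase lies 0.7 kcal/mol under the calculated value and counts as a hit.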